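In `Br[C:2]#[N+:3][O-:8].O=C1C=CC(=O)[CH:7]=[C:9]1Cl>>O=C1C=CC(=O)[C@H:7]2[O:8][N:3]=[C:2](Br)[C@@:9]12Cl`, bromine sits on C2 of a bromonitrile oxide, and C2 is triple-bonded to N3. N3 carries a formal positive charge and is bonded to O8, which carries a formal negative charge. The partner is a chloroquinone: a six-membered carbon ring with two carbonyl groups opposite one another and two ring double bonds. Of these double bonds, C9-C7 is the one that reacts. Chlorine sits on C9 and hydrogen on C7, and each of these two atoms has a ring carbonyl carbon as its neighbour. The other ring double bond carries hydrogen on both of its carbons. Two bonds form in this reaction: C2 joins the chlorine-bearing C9 in the new bond C2-C9, and O8 joins C7 in the new bond O8-C7. C9-C7 drops to a single bond, and C2-N3, drawn triple in the reactant, drops to a double bond. The product holds a new ring of five atoms, closed through C2, N3, O8, C7 and C9. In it C9 bears chlorine and C2, C7 bears hydrogen and O8, and the formal charges on N3 and O8 are gone.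

We have computed 34 reactions of this reaction's class ourselves and counted them into a card (a summary in numbers, counted over reactions of one class); as drawn, each of them is a 1,3-dipolar cycloaddition of a nitrile oxide to an alkene; they all pair a nitrile oxide with a 2-substituted 1,4-benzoquinone; their size: 13 to 14 non-hydrogen atoms in all. The setting: electronic energy, ωB97M-V/def2-TZVP//B3LYP-D3(BJ)/def2-SVP, the gas phase; a barrier is measured from the separated molecules. The card's barriers have a median of 8.0 kcal/mol; eight of ten lie between 6.2 kcal/mol and 13.3 kcal/mol. With each member left out in turn, the median of the others misses its barrier by 2.2 kcal/mol on the mean and comes within two kcal/mol for 62% of them. The card's estimate for this reaction, made without it, comes to 7.9 kcal/mol. Computed, this reaction's barrier comes to 10.0 kcal/mol. Of the card's barriers eight in ten fill a range, and this one lies inside it. The estimate stands 2.1 kcal/mol too low, which is about as large as the 2.2 kcal/mol that the card errs by on the mean. At the saddle point, eight of ten of the card's reactions show C2-C9 at 2.12 Å to 2.22 Å; estimate 2.17 Å, calculation 2.19 Å; eight of ten of the card's reactions show O8-C7 at 2.21 Å to 2.40 Å; estimate 2.29 Å, calculation 2.22 Å.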